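The azide `N#CC[N:4]=[N+:9]=[N-:2]` carries a cyanomethyl group on N4, with the cyano group one carbon away from that nitrogen. N9 sits in the middle of the chain and N2 at its far end bears no group at all. The alkene `COC(OC)[C:1](C)=[CH2:8]` has two different ends: C1 bears a methyl group and a dimethoxymethyl group, while C8 is a bare methylene end.

The fork is a question of pairing. On the substituted carbon at terminal nitrogen path, drawn as `N#CC[N:4]=[N+:9]=[N-:2].COC(OC)[C:1](C)=[CH2:8]>>COC(OC)[C@@:1]1(C)[N:2]=[N:9][N:4](CC#N)[CH2:8]1`, N2-C1 and N4-C8 form. On the substituted carbon at substituted nitrogen path, drawn as `N#CC[N:4]=[N+:9]=[N-:2].COC(OC)[C:1](C)=[CH2:8]>>COC(OC)[C@:1]1(C)[N:4](CC#N)[N:9]=[N:2][CH2:8]1`, N4-C1 and N2-C8 form. Each product has a five-membered ring made of the same five atoms, and in both C8-C1 and N4-N9 each drop to a single bond. What differs as drawn is the place of the cyanomethyl group: its nitrogen is joined to C8 on one path and to C1 on the other.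

The forecaster reasoned that orbital size alone would pair N2 with C8 and N4 with C1. It thought that this preference would be small because the alkene would be only weakly polarised. The forecaster argued that a bond from C1 to N4 would bring the acetal and the cyanomethyl group into close contact. A bond from C1 to the bare N2 should leave the cyanomethyl group beside the small methylene end. The forecaster judged that this contact would decide the matter, and it expected that the substituted carbon at terminal nitrogen path would have the lower barrier.

Unless something else is named, an energy here is an electronic energy at ωB97M-V/def2-TZVP on geometries from B3LYP-D3(BJ)/def2-SVP in the gas phase and a barrier is counted from the separated molecules. On the barriers, the blind forecast that the substituted carbon at terminal nitrogen path would have the lower barrier does not hold: the barrier in electronic energy above the separated molecules at ωB97M-V/def2-TZVP//B3LYP-D3(BJ)/def2-SVP in the gas phase on the substituted carbon at terminal nitrogen path, 16.3 kcal/mol, and that on the substituted carbon at substituted nitrogen path, 16.9 kcal/mol, are about the same.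

Now the gap itself: the barrier in electronic energy above the separated molecules at ωB97M-V/def2-TZVP//B3LYP-D3(BJ)/def2-SVP in the gas phase of the substituted carbon at substituted nitrogen path and that of the substituted carbon at terminal nitrogen path lie 0.6 kcal/mol apart, which counts as about the same. The substituted carbon at terminal nitrogen path and the substituted carbon at substituted nitrogen path lie too close to name a winner.

Next, the saddle points, where the reacting atoms form a ring of five atoms on each path. For this part, bond orders are Wiberg bond orders in the IAO basis and charges are IAO charges, at B3LYP-D3(BJ)/def2-SVP. The transition state is early in both paths. The two paths are about the same in the mean share of their change in bond order that the two forming bonds have made and the charge on N2, all at the transition state.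

What differs between the two saddle points is the next thing to look at. Starting with synchronicity, the synchronicity at the transition state of the substituted carbon at substituted nitrogen path, 0.85, is smaller than that at the transition state of the substituted carbon at terminal nitrogen path, 1.00. Turning to the substituted nitrogen, the charge on N4 at the transition state of the substituted carbon at substituted nitrogen path, -0.24 e, is more negative than that at the transition state of the substituted carbon at terminal nitrogen path, -0.21 e. At the alkene carbons, the calculation has C8 with a charge of -0.25 e at the transition state of the substituted carbon at terminal nitrogen path beside C1 with a charge of 0.00 e. The rival saddle point shows C8 with a charge of -0.29 e at the transition state of the substituted carbon at substituted nitrogen path beside C1 with a charge of 0.05 e.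

With the rings closed, the reaction energy in electronic energy between the separate, relaxed molecules of the two sides at ωB97M-V/def2-TZVP//B3LYP-D3(BJ)/def2-SVP in the gas phase on the substituted carbon at terminal nitrogen path, -36.1 kcal/mol, and that on the substituted carbon at substituted nitrogen path, -35.2 kcal/mol, are about the same.

One more check on the barriers: the barrier in electronic energy above the separated molecules at B3LYP-D3(BJ)/def2-SVP in the gas phase on the substituted carbon at terminal nitrogen path, 9.5 kcal/mol, and that on the substituted carbon at substituted nitrogen path, 9.8 kcal/mol, are about the same.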